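`c1coc([C:9]([O:2][CH2:8][CH:4]=[CH2:1])=[CH2:5])c1`

The six atoms in which the bonds change run C5, C9, O2, C8, C4, C1 and close back on C5, and in the calculation they form a boat at the saddle point. The reactant is `[CH2:1]=[CH:4][CH2:8][O:2][C:9](=[CH2:5])c1ccco1`. It carries a five-membered furan ring, joined through the carbon next to the ring oxygen to C9. That carbon also bears O2 and is doubly bonded to C5, a methylene end. O2 is the ether oxygen; its other neighbour is the methylene carbon C8, which is bonded to C4, a carbon with one hydrogen. C4 is doubly bonded to C1, a second methylene end. Of the six ring atoms, C9 alone bears a group other than hydrogen, and that group is the furan ring.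

With the labels in place, the reaction reads `c1coc([C:9]([O:2][CH2:8][CH:4]=[CH2:1])=[CH2:5])c1>>c1coc([C:9](=[O:2])[CH2:5][CH2:1][CH:4]=[CH2:8])c1`. Between the two methylene ends, the new bond C5-C1 forms, and O2-C8 breaks. In the same step C9-O2 rises to a double bond, C5-C9 drops to a single bond, C8-C4 rises to a double bond and C4-C1 drops to a single bond. Reactant and product are isomers: no atom enters or leaves, and the hydrogens stay where they are drawn, two each on C5, C1 and C8 and one on C4.

The product, `[CH2:8]=[CH:4][CH2:1][CH2:5][C:9](=[O:2])c1ccco1`, is a ketone. C9 is now its carbonyl carbon and O2 its carbonyl oxygen, and the furan ring remains on C9, so that the ring stands directly on the carbonyl group. On the other side of C9 an open chain runs through C5 and C1, two methylene groups, to C4, and C8 is now the methylene end of a terminal alkene. The oxygen has thus moved its attachment from the allyl unit entirely onto C9.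

45 reactions that we have computed ourselves make up a card of this reaction's class: each, as drawn, a Claisen-type [3,3]-sigmatropic rearrangement of an allyl vinyl or allyl aryl ether, sulfide or amine, each with a path that joins its two ends; all of them are computed here along the path that passes through a boat-shaped saddle point, and start from an allyl vinyl ether with at most one group, at position 2. A barrier counts from the minimum at the reactant end of the path; all energies are electronic, at ωB97M-V/def2-TZVP//B3LYP-D3(BJ)/def2-SVP in the gas phase. From 26.7 kcal/mol to 35.8 kcal/mol run the middle eight tenths of the card's barriers; the median of all is 33.2 kcal/mol. As an estimate for a member left out, the median of the others has a mean absolute error of 2.0 kcal/mol; for 62% of the members it lies within two kcal/mol. The card's estimate for this reaction, made without it, comes to 33.2 kcal/mol. The calculation gives a barrier of 32.7 kcal/mol. This barrier lies inside the span in which eight of ten of the card's barriers lie. At 0.5 kcal/mol too high, the estimate's miss is smaller than the card's mean error of 2.0 kcal/mol. At the saddle point, for C5-C1 the card's middle eight tenths run from 2.39 Å to 2.53 Å, the card's estimate is 2.40 Å, the calculated length 2.40 Å; for O2-C8 the card's middle eight tenths run from 1.92 Å to 1.97 Å, the card's estimate is 1.94 Å, the calculated length 1.94 Å. The saddle point is central, judged by how far the bond changes have come.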